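How far along its path does the saddle point lie for `O=[S:4]1(=O)[CH2:9][CH:8]=[CH:6][C@@H:1]1c1ccoc1>>O=[S:4]=O.c1cc(/[CH:1]=[CH:6]/[CH:8]=[CH2:9])co1`, and where does that stand among steps of its kind?

Let us start with the bonds, and take your question one structure at a time. C9-S4 and C1-S4 break. C9-C8 rises to a double bond, C6-C1 rises to a double bond, and C8-C6 drops to a single bond. No new bond forms between atoms that were unconnected in the reactant.

As drawn, from left to right, this step is a cheletropic loss of sulfur dioxide from a 3-sulfolene to a diene.

Now look at each molecule in turn. The reactant `O=[S:4]1(=O)[CH2:9][CH:8]=[CH:6][C@@H:1]1c1ccoc1` is a five-membered ring of one sulfur and four carbons. Walk around it from the sulfur: S4 is bonded to C9, C9 to C8, C8 by a double bond to C6, C6 to C1, and C1 to S4, which closes the ring. S4 carries two oxygens, each drawn with a double bond.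

The two carbons on the sulfur differ as drawn. C9 is a methylene carbon, with two hydrogens and no other group. C1 carries one hydrogen and a furan ring, and it is the stereocentre of the reactant. The furan ring is joined to C1 through a carbon that is not bonded to the ring oxygen. C6 and C8 carry one hydrogen each, and C6 is the ring neighbour of C1, the carbon with the furan ring.

On the product side, `O=[S:4]=O` is sulfur dioxide: S4 leaves the carbon chain with both of its oxygens. The other product, `[CH2:9]=[CH:8]/[CH:6]=[CH:1]/c1ccoc1`, is the diene, an open chain that runs C1, C6, C8, C9. The furan ring stays on C1 at one end of that chain, and the methylene carbon C9 stands at the other end. The double bond between C1 and C6 is drawn trans, and C1 is a stereocentre no longer.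

The path of this step runs from the ring to that pair of products, and the saddle point lies somewhere between them.

How far a bond has come means the share that it has made of its change in Wiberg bond order between the path's two ends; energies are electronic, at B3LYP-D3(BJ)/def2-SVP, in the gas phase, counted from the minimum at the reactant end of the path. 14.9 kcal/mol up to the saddle point, -3.5 kcal/mol from end to end of the path. The saddle point has C9-S4 at 2.13 Å (bond order 0.46) and C1-S4 at 2.45 Å (bond order 0.27). On the mean the two breaking bonds have come 50% of their way at the saddle point; the 408 steps of its class computed alike show a median of 54%, eight of ten between 50% and 58%: this step lies at the lower edge of that span. Of these steps the half with a reaction energy of +1.1 kcal/mol or under has its saddle points at a median of 54%, the other half at 55%: in this class the two halves do not part clearly; this step is of the half with the lower reaction energies. Beside two other classes computed alike, from the most downhill on, each with its median reaction energy and the median of how far the bonds have come at its saddle points: a 1,3-dipolar cycloaddition of an azomethine ylide to an alkene, 258 steps: -43.0 kcal/mol, 27%; a hetero-Diels-Alder reaction of a heterodiene with an alkene, 165 steps: -29.0 kcal/mol, 35%; this step's class, 408 steps: +1.1 kcal/mol, 54%. For steps of this kind the more reliable ωB97M-V/def2-TZVP puts the barrier about 14 kcal/mol higher than B3LYP-D3(BJ)/def2-SVP does, which would make it about 29 kcal/mol for this step. For steps of this kind ωB97M-V/def2-TZVP puts the reaction energy about 13 kcal/mol higher than B3LYP-D3(BJ)/def2-SVP does, which would make it about +10 kcal/mol for this step. In electronic energy the step is therefore uphill, not downhill. At ωB97M-V/def2-TZVP the median reaction energy for this step's class would be about +14 kcal/mol in place of +1.1 kcal/mol. At ωB97M-V/def2-TZVP the median reaction energy for the 1,3-dipolar cycloaddition of an azomethine ylide to an alkene would be about -52 kcal/mol in place of -43.0 kcal/mol.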